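Question: how high is the barrier to ring closure of `[CH-]=[N+]=C(N)/N=N/N` to `Nc1ncn(N)n1`, and how does that number move when the level of theory is changed on unchanged structures?

Answer. Start from the labelled reaction, `N/[N:5]=[N:6]/[C:3](N)=[N+:1]=[CH-:8]>>N[n:5]1[cH:8][n:1][c:3](N)[n:6]1`. The reactant is an open chain. At one end stands C8, a carbon that carries one hydrogen and a formal negative charge. It is drawn with a double bond to N1, which carries the formal positive charge. N1 is in turn drawn with a double bond to C3, and C3 bears an amino group. C3 is also joined to N6, N6 is drawn with a double bond to N5, and N5 bears the second amino group. The chain C8, N1, C3, N6, N5 therefore has its two ends free, and the product joins them. The one bond that forms is N5-C8. No bond breaks. In the product the formal charges are gone, the two amino groups remain on C3 and on N5, and C8 keeps its hydrogen. At the saddle point the reacting atoms form a ring of five atoms.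

Which questions remain open after reading the structures? How high is the climb to the saddle point? How much energy separates the two ends of the path? And what happens to both numbers when other levels are applied to the same set of structures?

The convention comes before any energy: barriers are counted from the minimum at the reactant end of the path; unless something else is named they are given in electronic energy, in the gas phase, at B3LYP-D3(BJ)/def2-SVP. For the closure of the chain the calculation finds a barrier of 1.3 kcal/mol in electronic energy above the minimum at the reactant end of the path at B3LYP-D3(BJ)/def2-SVP in the gas phase. The step as a whole has a reaction energy in electronic energy between the minima at the two ends of the path at B3LYP-D3(BJ)/def2-SVP in the gas phase that comes to -67.8 kcal/mol.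

Now the other levels, each as a single point on the optimised saddle point and minima. The level with the dispersion term left out comes next, and it yields a barrier of 1.7 kcal/mol in electronic energy above the minimum at the reactant end of the path at B3LYP/def2-SVP//B3LYP-D3(BJ)/def2-SVP in the gas phase. Set against the starting level, going from B3LYP-D3(BJ)/def2-SVP to B3LYP/def2-SVP//B3LYP-D3(BJ)/def2-SVP, in electronic energy in the gas phase, moves the barrier, counted from the minimum at the reactant end of the path, by 0.5 kcal/mol, which counts as about the same. The same level has a reaction energy in electronic energy between the minima at the two ends of the path at B3LYP/def2-SVP//B3LYP-D3(BJ)/def2-SVP in the gas phase that comes to -67.3 kcal/mol.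

The third level in the series returns a barrier of 2.7 kcal/mol in electronic energy above the minimum at the reactant end of the path at M06-2X/def2-TZVP//B3LYP-D3(BJ)/def2-SVP in the gas phase. Here going from B3LYP-D3(BJ)/def2-SVP to M06-2X/def2-TZVP//B3LYP-D3(BJ)/def2-SVP, in electronic energy in the gas phase, raises the barrier, counted from the minimum at the reactant end of the path, by 1.4 kcal/mol. Its companion value is a reaction energy in electronic energy between the minima at the two ends of the path at M06-2X/def2-TZVP//B3LYP-D3(BJ)/def2-SVP in the gas phase that comes to -74.9 kcal/mol.

The fourth level assigns the step a barrier of 1.4 kcal/mol in electronic energy above the minimum at the reactant end of the path at ωB97M-V/def2-TZVP//B3LYP-D3(BJ)/def2-SVP in the gas phase. Between the two ends of the path it has a reaction energy in electronic energy between the minima at the two ends of the path at ωB97M-V/def2-TZVP//B3LYP-D3(BJ)/def2-SVP in the gas phase that comes to -75.8 kcal/mol. As for the shift, going from B3LYP-D3(BJ)/def2-SVP to ωB97M-V/def2-TZVP//B3LYP-D3(BJ)/def2-SVP, in electronic energy in the gas phase, moves the barrier, counted from the minimum at the reactant end of the path, by 0.1 kcal/mol, which counts as about the same.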